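`CC[N+:7](=[CH2:8])[O-:2].CC(=O)[C:6]#[CH:1]`

How high is the barrier when these two molecules join, and which bonds change on the way?

Start with the ring of five reacting atoms at the saddle point, O2, N7, C8, C6 and C1, and keep the reaction beside it: `CC[N+:7](=[CH2:8])[O-:2].CC(=O)[C:6]#[CH:1]>>CC[N:7]1[CH2:8][C:6](C(C)=O)=[CH:1][O:2]1`. Read the left side atom by atom. In `[CH2:8]=[N+:7]([O-:2])CC` the nitrogen N7 carries an ethyl group, a single bond to O2 and a double bond to the methylene carbon C8. The formal charges put a plus on N7 and a minus on O2. So this partner has two open ends, O2 and C8, joined through N7. In `[CH:1]#[C:6]C(C)=O` the carbons C6 and C1 share a triple bond. C6 bears the acetyl group, and C1 bears a hydrogen. So this partner has two ends as well, bonded directly to each other.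

Now pair the ends as the right side draws them. C8 is joined to C6, the carbon with the acetyl group, and O2 is joined to C1, the carbon with the hydrogen. Two bonds form in the same step: C8-C6 and O2-C1. No bond breaks in the drawing. C8-N7 drops to a single bond, and C6-C1 is drawn as a double bond on the right. In `CC[N:7]1[CH2:8][C:6](C(C)=O)=[CH:1][O:2]1` the formal charges are gone, and N7 has the ethyl group, C8 and O2 as its three neighbours. The drawn ring runs through O2, N7, C8, C6 and C1, with the acetyl group on C6.

That settles the structures, and the height of the barrier comes next.

Each number in a solvent rests on single points at the gas-phase geometries, in electronic energy at B3LYP-D3(BJ)/def2-SVP, and is set against the gas phase; the barrier is counted from the complex of the two partners; up to 0.5 kcal/mol counts as about the same.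

For this closure the calculation gives a barrier of 10.9 kcal/mol in the gas phase.

Acetonitrile raises the barrier by 0.1 kcal/mol in the conductor-like model and lowers it by 0.2 kcal/mol in SMD: both count as about the same as in the gas phase.

Toluene raises the barrier by 0.1 kcal/mol in the conductor-like model and leaves it unchanged to the tenth of a kcal/mol in SMD: both count as about the same as in the gas phase.

In the conductor-like model the barrier comes out about the same in acetonitrile and in toluene: 0.0 kcal/mol apart.

The ethyl group on N7 and the acetyl group on C6 stand outside the ring of reacting atoms.

The charges are IAO charges.

The labelled atoms are C1 and C6, the two carbons of the triple bond, and O2, N7 and C8 of the other partner; at them the new bonds C8-C6 and O2-C1 form, C8-N7 drops to a single bond and C6-C1 drops to a double bond.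

At the transition state the labelled atoms bear 0.29 e less charge, signs aside, than at the reactant end of the path.

In every 100 steps computed alike whose labelled atoms bear over 0.10 e less charge, signs aside, at the transition state, acetonitrile in the conductor-like model lowers the barrier in 31, raises it in 33 and leaves it about the same in 36: this step belongs to the 36 with about the same barrier; in SMD acetonitrile leaves this step's barrier about the same.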